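`c1ccc([C:3]#[N+:5][S-:8])cc1.OC[C:2]#[CH:9]>>OC[c:2]1[s:8][n:5][c:3](-c2ccccc2)[cH:9]1`

`Fc1ccccc1[C:3]#[N+:5][S-:8].OC[C:2]#[CH:9]>>OC[c:2]1[s:8][n:5][c:3](-c2ccccc2F)[cH:9]1`

The pair shown is made of two reactions of a single class: each time, from left to right as drawn, a 1,3-dipolar cycloaddition of a nitrile sulfide to an alkyne.

The phenyl member and the 2-fluorophenyl member start from the same alkyne: a three-carbon alcohol with its triple bond C9-C2 at the end of the chain, the hydroxymethyl group on C2 and a hydrogen on C9. Beside it, on the left-hand side of each reaction, stands a nitrile sulfide, a chain of C3, N5 and S8 with a triple bond C3-N5, a positive charge on N5 and a negative charge on S8. The right-hand side of each reaction is a single molecule built around a five-membered ring, with no formal charges. Going round that ring, the atoms run S8, N5, C3, C9, C2 and back to S8. Two new bonds close it: C3-C9 forms and S8-C2 forms. The triple bonds C3-N5 and C9-C2 are gone, and both are now ring bonds.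

One group is changed, the aryl group on C3. In the phenyl member it is a plain phenyl ring. In the 2-fluorophenyl member a fluorine takes the place of the hydrogen on a ring carbon next to the one attached to C3. On both sides of each reaction the aryl group sits directly on C3, an atom whose bonds change, and the fluorine stands three bonds from C3.

Both reaction energies are defined alike: the difference between the separate, relaxed molecules of the two sides, with the left-hand side subtracted; lower means more negative or less positive, and a lower member is named only where the two differ by more than 1.0 kcal/mol; reactants and products keep their gas-phase structures, and the solvent model is applied to these in a single-point calculation; the level B3LYP-D3(BJ)/def2-SVP and electronic energy are common to the four reaction energies.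

In the gas phase the reaction energy of the phenyl member is -81.6 kcal/mol and that of the 2-fluorophenyl member -83.1 kcal/mol; the two differ by 1.5 kcal/mol, with the 2-fluorophenyl member the lower.

The phenyl member has a reaction energy of -79.9 kcal/mol in a conductor-like polarizable continuum model of toluene, the 2-fluorophenyl member one of -81.0 kcal/mol; the difference comes to 1.1 kcal/mol, and the lower value belongs to the 2-fluorophenyl member.

The difference, the 2-fluorophenyl member's reaction energy less the phenyl member's, is itself a reaction energy: that of a formal exchange, the 2-fluorophenyl member's reaction run forwards and the phenyl member's run backwards.

The step from the gas phase to the conductor-like model of toluene changes the reaction energy of the phenyl member by +1.7 kcal/mol and that of the 2-fluorophenyl member by +2.1 kcal/mol; the difference between the two changes by 0.4 kcal/mol, from -1.5 kcal/mol to -1.1 kcal/mol.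

For this class the count runs over 434 pairs, which draw on 325 reactions: this change of medium shifts a reaction energy by 1.8 kcal/mol and the difference within a pair by 0.2 kcal/mol, median sizes; in eight pairs out of ten the difference changes by at most 0.5 kcal/mol; of 229 pairs with a lower member in the gas phase, that member is still the lower in the conductor-like model of toluene in 209, the other one in none, and the call is too close in 20; this pair was itself counted for the class.

For a pair of the class that was not counted, carry the difference in the gas phase over unchanged; eight times out of ten the difference in the conductor-like model of toluene lies within 0.5 kcal/mol of that; of the 229 ranked pairs the ranking survives in 209; for a single reaction energy the median shift is 1.8 kcal/mol: at least twice a difference's 0.2 kcal/mol; the counts compare one setting with the other and give no verdict on the continuum model.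

For this pair the rule is off by 0.4 kcal/mol, a miss within the 0.5 kcal/mol that covers eight pairs in ten; in the gas phase as in the conductor-like model of toluene, the lower reaction energy belongs to the 2-fluorophenyl member.

How often such an estimate holds was counted on some computed cases of the class; for further cases it may hold less often.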